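`O=C[C@H]1[C@H](c2ccccc2)[C@@H:1]2[CH:5]=[CH:9][C@H:8]1[C:6](=O)[O:3]2>>O=[C:6]=[O:3].O=C[C@H]1[C@H](c2ccccc2)[CH:1]=[CH:5][CH:9]=[CH:8]1`

`CC[C@H]1[C@H](C=O)[C@@H:8]2[C:6](=O)[O:3][C@H:1]1[CH:5]=[CH:9]2>>O=[C:6]=[O:3].CC[C@H]1[C@H](C=O)[CH:8]=[CH:9][CH:5]=[CH:1]1`

Taken from left to right as drawn, each of the two reactions is a retro-Diels-Alder loss of carbon dioxide from the bicyclic adduct of a 2-pyrone and an alkene.

The one change between the two structures is a single substituent: the phenyl member carries a phenyl group where the ethyl member carries an ethyl group. On the left-hand side of each reaction stands one bicyclic molecule with C1 and C8 as its bridgeheads. Three two-atom bridges link them: C5 and C9, joined by a double bond; O3 and C6, an ester bridge with a carbonyl oxygen on C6; and two saturated ring carbons, one bearing a formyl group and the other the phenyl or ethyl group. On the right-hand side of each reaction stand two molecules: carbon dioxide, built from C6, O3 and that carbonyl oxygen, and a six-membered carbon ring holding C1, C5, C9 and C8 as its diene.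

Two bonds are gone on the right-hand side: C8-C6 breaks, and C1-O3 breaks. C5-C1 rises to a double bond, C8-C9 rises to a double bond, and O3-C6 rises to a double bond, while C9-C5 drops to a single bond.

The changed group stands on the ring carbon bonded to C1, in the phenyl member and the ethyl member alike: next to an atom whose bonds change, and on none of those atoms itself. On the right-hand side it stands on that same ring carbon, next to C1, now one end of the diene.

Only the kind of energy changes; level and medium stay B3LYP-D3(BJ)/def2-SVP and the gas phase; which member has the lower, that is the more negative, reaction energy is said only for differences above 1.0 kcal/mol; one definition serves both members: right-hand side less left-hand side, taken between the separate, relaxed molecules of the two sides; the four numbers rest on the structures optimised at B3LYP-D3(BJ)/def2-SVP, on which the harmonic frequencies are computed at the same level; the conditions behind a free energy are an ideal gas at 1 atm for each molecule, and 298.15 K; one molecule ends as two in both reactions: translation and rotation are gained at the cost of vibration, a gain of entropy that the free energy counts and the electronic energy does not.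

Taken in electronic energy, the reaction energy is -4.3 kcal/mol in the phenyl member's case and -3.2 kcal/mol in the ethyl member's; the difference comes to 1.1 kcal/mol, and the lower value belongs to the phenyl member.

For the reaction energy in free energy the calculation returns -19.6 kcal/mol for the phenyl member and -18.2 kcal/mol for the ethyl member: a difference of 1.4 kcal/mol, and the phenyl member lies lower.

Run the ethyl member's reaction forwards and the phenyl member's backwards, on paper: the energy of that exchange is the ethyl member's reaction energy less the phenyl member's.

On going from electronic energy to free energy the reaction energy of the phenyl member shifts by -15.3 kcal/mol, the one of the ethyl member by -15.0 kcal/mol; with its sign, the difference is +1.1 kcal/mol before and +1.4 kcal/mol after the change, 0.3 kcal/mol apart.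

For 107 counted pairs from 109 reactions of the class, the median shift of a reaction energy is 15.3 kcal/mol in size, the median change of a difference 0.3 kcal/mol; eight in ten differences change by 0.8 kcal/mol or less; ranking is possible in electronic energy for 50 pairs: in free energy the ranking comes out the same in 47, opposite in none, too close to call in 3; this pair is one of the pairs counted for the class.

On a further pair from this class, estimate the difference in free energy by the one in electronic energy; eight times out of ten the two lie within 0.8 kcal/mol; the ranking is kept in 47 of 50 ranked pairs; for a single reaction energy the median shift is 15.3 kcal/mol: at least twice a difference's 0.3 kcal/mol; the 0.8 kcal/mol reflects how the differences scatter, not how accurate the harmonic treatment is.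

Held against that rule, this pair's difference changes by 0.3 kcal/mol, within the rule's 0.8 kcal/mol; the ranking is the same both times: the phenyl member lies lower in electronic energy and in free energy.

How often such an estimate holds was counted on some computed cases of the class; for further cases it may hold less often.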